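The part that moves in both drawings is the link between a carbonyl carbon and a nitrogen that holds one hydrogen. In `c1cccc([O:5]C)[c:3]1[C:8](=[O:2])[NH:7][c:1]1[nH:4]nc(c1C1CC1)-c1ncccc1`, molecule A, that link is C8-N7. In `[C:13]1([C:9](=[O:12])[NH:11][c:14]2sc(C)nn2)=C(C)NC(Nc2nc3c(cccc3)o2)=N[C@H]1c1c(cccc1)Cl`, molecule B, it is C9-N11. The step, each time, is a turn around the bond from carbon to nitrogen in an N-aryl amide. At both links the carbon carries a carbonyl oxygen, and the nitrogen carries an aromatic ring holding a pair of bonded nitrogens. The source of the energies and structures is OrbMol v2, a neural network potential. The two part ways at the carbonyl carbon: C8 sits on C3 of a benzene ring, with a methoxy group on the next ring carbon, whereas C9 sits on C13, an alkene carbon in a ring with two nitrogens. They part ways on the nitrogen side too: C1 belongs to a pyrazole whose neighbouring ring nitrogen carries H4, whereas C14 belongs to a thiadiazole and is bonded to sulfur and to a ring nitrogen. Further out, the pyrazole of molecule A carries a cyclopropyl group and a pyridine ring, while molecule B has a methyl group on its thiadiazole and, on its central ring, a methyl group, a chlorophenyl group and a benzoxazole joined through a nitrogen. These molecules differ in more than the groups beside the axis.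

Begin with the first drawing. Before the turn C1 of molecule A stands on the side of O2, and after the turn H7 does. C8-N7 of molecule A goes from 1.36 Å before the turn to 1.45 Å at the saddle and to 1.38 Å after the turn. Now take the amide hydrogen and the methoxy oxygen. The contact H7···O5 of molecule A is 1.9 Å before the turn, 3.7 Å in the transition state and 3.7 Å after the turn. Then follow H4, the hydrogen on the pyrazole, against each oxygen in turn. Before the turn the contact H4···O5 of molecule A is 5.3 Å, at the transition state 2.2 Å, after the turn 3.4 Å. The contact H4···O2 of molecule A is 2.1 Å before the turn, 3.7 Å in the transition structure and 4.2 Å after the turn. The group joined through C3-C8 of molecule A turns as well, and the group joined through N7-C1 of molecule A turns as well. Barriers start from the starting minimum, as gas-phase electronic energy. The computation yields a 22.1 kcal/mol barrier for molecule A. One starting conformer of each molecule was followed. Counted from the start, the final form of molecule A is 7.2 kcal/mol higher. The potential approximates ωB97M-V/def2-TZVPD.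

Now the second drawing. Beside C9 it has no methoxy oxygen, and beside C14 it has no ring hydrogen; C13 is flanked by the alkene carbon with its methyl group and by the ring carbon with the chlorophenyl group. C14 and H11 of molecule B trade places: C14 is on the side of O12 before the turn, H11 after the turn. C9-N11 of molecule B goes from 1.38 Å before the turn to 1.46 Å at the transition state and to 1.39 Å after the turn. The group joined through C13-C9 of molecule B turns as well, and N11-C14 of molecule B turns as well on the way. Its path demands a climb of 15.9 kcal/mol to the saddle point for molecule B. The second minimum of molecule B sits 5.3 kcal/mol above the first. One saddle point was located per molecule, and others may exist. Which of the two climbs further? Molecule A has the higher barrier, 6.2 kcal/mol above that of molecule B.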